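`FC(F)(F)c1ccc([C:1](=[CH:6]/[CH:8]=[CH2:7])/[CH:11]=[CH:4]\[CH3:3])cc1`

H3-C7 has to form and H3-C3 has to break: one hydrogen, H3, moves from one end of a seven-carbon chain to the other. The chain runs C3, C4, C11, C1, C6, C8, C7. Around it the double bonds shift. C3-C4 rises to a double bond; C11-C1 rises to a double bond; C6-C8 rises to a double bond. C4-C11 drops to a single bond; C1-C6 drops to a single bond; C8-C7 drops to a single bond. C3 starts as a methyl end and finishes as a methylene end, and C7 goes the opposite way. Written out for the 4-(trifluoromethyl)phenyl member: `FC(F)(F)c1ccc([C:1](=[CH:6]/[CH:8]=[CH2:7])/[CH:11]=[CH:4]\[CH3:3])cc1>>FC(F)(F)c1ccc([C:1](/[CH:6]=[CH:8]\[CH3:7])=[CH:11]/[CH:4]=[CH2:3])cc1`. And for the ethyl member: `CC[C:1](=[CH:6]/[CH:8]=[CH2:7])/[CH:11]=[CH:4]\[CH3:3]>>CC[C:1](/[CH:6]=[CH:8]\[CH3:7])=[CH:11]/[CH:4]=[CH2:3]`. In each member, both sides are drawn as the same molecule.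

The one thing that differs is the group on C1: ethyl in one member, 4-(trifluoromethyl)phenyl in the other. C1 neither forms nor breaks a bond; its bonds C11-C1 and C1-C6 change order. It is the middle atom of the chain, three bonds from C3 and three bonds from C7.

Questions to keep in view. What does swapping the group at C1 do to the barrier? With the group three bonds from either end, how far has each of H3-C3 and H3-C7 come at the transition state? Does the swap shift the balance between them? What happens to the charges on the atoms involved, and where does the step end?

Convention for these notes: energies are given in electronic energy at ωB97M-V/def2-TZVP//B3LYP-D3(BJ)/def2-SVP in the gas phase, unless something else is named, and a barrier is counted from the reactant at its lowest located minimum. For the barrier itself, from the ethyl member to the 4-(trifluoromethyl)phenyl member the barrier in electronic energy above the reactant at its lowest located minimum at ωB97M-V/def2-TZVP//B3LYP-D3(BJ)/def2-SVP in the gas phase goes down by 1.2 kcal/mol, from 28.5 kcal/mol to 27.3 kcal/mol.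

Now the transition states, one member at a time. The charges are IAO charges and the bond orders are of Wiberg's kind, in the IAO basis, at B3LYP-D3(BJ)/def2-SVP. The bonds to ask about are H3-C3, the one H3 leaves, and H3-C7, the one it arrives at. Has H3 gone further from C3 than it has come to C7? At the transition state of the ethyl member, H3-C3 and H3-C7 are about equally far along. And with the other group on C1, H3-C3 and H3-C7 are about equally far along at the transition state of the 4-(trifluoromethyl)phenyl member. Along the path, the transition state is central in both members.

Next, the two members side by side: the two members are about the same in the mean share of their change in bond order that the two forming and breaking bonds have made, the charge on H3, the charge on C3, the charge on C7 and the synchronicity, all at the transition state.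

Where does the step end? The reaction energy in electronic energy between the separate, relaxed molecules of the two sides at ωB97M-V/def2-TZVP//B3LYP-D3(BJ)/def2-SVP in the gas phase for the ethyl member, 0.0 kcal/mol, and that for the 4-(trifluoromethyl)phenyl member, 0.0 kcal/mol, are about the same.

A second pair of barriers goes beside the first: the barrier in electronic energy above the reactant at its lowest located minimum at B3LYP-D3(BJ)/def2-SVP in the gas phase for the ethyl member, 20.9 kcal/mol, and that for the 4-(trifluoromethyl)phenyl member, 20.9 kcal/mol, are about the same.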